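What is the barrier of the step below, given that one saddle point can be quoted as several numbers, all correct?

In `COc1cccc(/[CH:5]=[CH:4]/[CH2:3][Se@:6](C)=[O:7])c1>>COc1cccc([C@H:5]([CH:4]=[CH2:3])[O:7][Se:6]C)c1`, Se6 carries a methyl group and O7, and it is bonded to the methylene carbon C3. C3 stands next to C4, which is double-bonded to C5. C5 carries a benzene ring with a methoxy group in the meta position. The reactant is drawn with a defined configuration at Se6, the product with one at C5. In the product, C5 carries the benzene ring, O7 and a vinyl group, and O7 carries Se6 with its methyl group.

As drawn, C5-O7 forms and C3-Se6 breaks, C4-C3 rises to a double bond, C5-C4 drops to a single bond and Se6-O7 drops to a single bond. At the transition state the reacting atoms form a ring of five atoms.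

The step drawn here, read from left to right, is a [2,3]-sigmatropic rearrangement of an allylic sulfoxide or selenoxide (the Mislow-Evans type).

Four things are open. How high is the barrier? Does that figure change from one level of theory to the next on the same structures? What does a continuum medium do to it? And where does the step lead?

To begin the answer, what follows is electronic energy at ωB97M-V/def2-TZVP on geometries from B3LYP-D3(BJ)/def2-SVP in the gas phase, with each barrier counted from the reactant at its lowest located minimum, wherever nothing else is named. The step has to cross a 17.5 kcal/mol barrier above the reactant at its lowest located minimum, in electronic energy at ωB97M-V/def2-TZVP//B3LYP-D3(BJ)/def2-SVP in the gas phase.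

Now the level of theory, with the saddle point and the minima held as they are. Level after level on the same structures (the saddle point and the minima on both sides, from B3LYP-D3(BJ)/def2-SVP), the barrier in electronic energy above the reactant at its lowest located minimum in the gas phase reads 8.9 kcal/mol at B3LYP-D3(BJ)/def2-SVP, 15.2 kcal/mol at M06-2X/6-31G(d), 17.9 kcal/mol at M06-2X/def2-TZVP, 12.5 kcal/mol at PBE0-D3(BJ)/def2-SVP and 17.5 kcal/mol at ωB97M-V/def2-TZVP.

Each of these figures can also be read as a shift from the level that supplied the geometries. First, set against B3LYP-D3(BJ)/def2-SVP, M06-2X/6-31G(d)//B3LYP-D3(BJ)/def2-SVP raises the barrier, counted from the reactant at its lowest located minimum, by 6.3 kcal/mol; both barriers are in electronic energy in the gas phase. Next, set against B3LYP-D3(BJ)/def2-SVP, M06-2X/def2-TZVP//B3LYP-D3(BJ)/def2-SVP raises the barrier, counted from the reactant at its lowest located minimum, by 9.0 kcal/mol; both barriers are in electronic energy in the gas phase. Then, set against B3LYP-D3(BJ)/def2-SVP, PBE0-D3(BJ)/def2-SVP//B3LYP-D3(BJ)/def2-SVP raises the barrier, counted from the reactant at its lowest located minimum, by 3.6 kcal/mol; both barriers are in electronic energy in the gas phase.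

The continuum media come last, each solvent through two models. For the first solvent, at B3LYP-D3(BJ)/def2-SVP, in electronic energy, a conductor-like polarizable continuum model of acetonitrile in place of the gas phase raises the barrier, counted from the reactant at its lowest located minimum, by 2.0 kcal/mol. Its second model gives this: at B3LYP-D3(BJ)/def2-SVP, in electronic energy, the SMD (solvation model based on density) continuum model of acetonitrile in place of the gas phase raises the barrier, counted from the reactant at its lowest located minimum, by 2.3 kcal/mol. For the other solvent, at B3LYP-D3(BJ)/def2-SVP, in electronic energy, a conductor-like polarizable continuum model of toluene in place of the gas phase raises the barrier, counted from the reactant at its lowest located minimum, by 1.1 kcal/mol. Its second model reads alongside: at B3LYP-D3(BJ)/def2-SVP, in electronic energy, the SMD (solvation model based on density) continuum model of toluene in place of the gas phase raises the barrier, counted from the reactant at its lowest located minimum, by 1.5 kcal/mol.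

There remains the end of the path, at the product with its new bond from C5 to O7.

The step shows a reaction energy that comes to -13.7 kcal/mol between the minima at the two ends of the path, in electronic energy at B3LYP-D3(BJ)/def2-SVP in the gas phase.

It also shows a reaction energy that comes to -12.4 kcal/mol between the minima at the two ends of the path, in electronic energy at ωB97M-V/def2-TZVP//B3LYP-D3(BJ)/def2-SVP in the gas phase.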